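`C[C@@H:9]1[NH:2][C:5](=O)[CH2:3]1`

The bonds that have to be broken are C9-C3 and N2-C5, both in `C[C@@H:9]1[NH:2][C:5](=O)[CH2:3]1>>[H]/[N:2]=[CH:9]\C.O=[C:5]=[CH2:3]`. The steps classed with this one are steps that start from one molecule, taken from two public data sets and computed anew; they share one pattern of bonds with it: a carbon-carbon bond breaks, a carbon-nitrogen bond breaks, a carbon-carbon single bond becomes a double bond and a carbon-nitrogen single bond becomes a double bond. For the class it counts which bonds change and which of them share an atom, nothing else in the molecule; no member has more than 9 non-hydrogen atoms.

The reactant `C[C@H:9]1[CH2:3][C:5](=O)[NH:2]1` is a beta-lactam: a four-membered ring of C9, N2, C5 and C3. C5 is the carbonyl carbon and carries the oxygen, N2 carries one hydrogen, and C3 is a methylene with two hydrogens. C9 carries the methyl group and one hydrogen, and it is the one stereocentre as drawn. N2-C5 is the amide bond, and it shares no atom with C9-C3. At the saddle point the reacting atoms form a ring of four atoms. The one molecule becomes two. In the imine `[H]/[N:2]=[CH:9]\C`, C9-N2 rises to a double bond, with the methyl group and one hydrogen on C9 and one hydrogen on N2. In ketene `[CH2:3]=[C:5]=O`, C3-C5 rises to a double bond: C5 bears two double bonds, one to C3 and one to its oxygen, and C3 bears two hydrogens.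

B3LYP-D3(BJ)/def2-SVP, gas phase, for energies, geometries and harmonic frequencies alike; in this class one molecule passes through the saddle point, and both barriers count from the minimum at the reactant end of the path. Vibrations keep half a quantum each even at absolute zero: the zero-point energy; its change on the way to the saddle point goes into the barrier. In electronic energy the barrier is 62.7 kcal/mol, with zero-point energy 59.8 kcal/mol: this step's correction comes to -2.9 kcal/mol. The class is counted over 77 steps: their median correction is -3.1 kcal/mol, and four in five of them fall between -3.9 kcal/mol and -1.9 kcal/mol; the step told here lies inside that range. With 3.1 kcal/mol taken off, the electronic barrier met the barrier with zero-point energy within 1.2 kcal/mol in at least four of five counted steps; the same serves for a further step of the class. What the median correction gives here, 59.6 kcal/mol, misses the computed 59.8 kcal/mol by 0.2 kcal/mol: inside the margin.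

How often such an estimate holds was counted on some computed cases of the class; for further cases it may hold less often.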